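In `C=[C:2](O)[C:4](C)(C)[C-:7]=[NH2+:8]>>C=[C:2](O)[C:7]([NH2:8])=[C:4](C)C` the bond to be made is C7-C2 and the bond to be broken is C2-C4. In this step a carbon-carbon bond forms, a carbon-carbon bond breaks, a carbon-carbon single bond becomes a double bond and a carbon-nitrogen double bond becomes a single bond; the steps of its class, steps that start from one molecule, taken from a public data set and computed anew, all share this pattern of bonds between the same elements. Membership goes by the changing bonds and by which of them share an atom, not by what else the molecule bears; the largest member has 10 non-hydrogen atoms. The reactant has a backbone that runs from a methylene end through C2, C4 and C7 to N8. C2 carries a double bond to that methylene end and a hydroxyl group, and its single bond to C4 is the one that is lost. C4 is a quaternary carbon: besides C2 and C7 it bears two methyl groups. C7 bears no hydrogen; it has a formal negative charge and is double-bonded to N8, which has two hydrogens and a formal positive charge. The two formal charges sit on adjacent atoms, and the molecule as a whole is neutral. C7 and C2 are not bonded in the reactant; they are linked through C4 alone. At the saddle point C2, C4 and C7 form a three-membered ring, and N8 lies outside it. C7-C4 rises to a double bond, and C7-N8 drops to a single bond. The product `C=[C:2](O)[C:7]([NH2:8])=[C:4](C)C` is uncharged at every atom, with an amino group on C7 and the two methyl groups of C4 now at the end of the new double bond. The geometries come from B3LYP-D3(BJ)/def2-SVP; the barriers, electronic energies in the gas phase, count from the minimum at the reactant end of the path. +2.1 kcal/mol: by so much this step's barrier moves from M06-2X/def2-TZVP, 36.4 kcal/mol, to ωB97M-V/def2-TZVP, 38.5 kcal/mol. Among the 137 steps of its class computed alike the median move is +2.1 kcal/mol; between +1.2 kcal/mol and +2.8 kcal/mol lie eight of ten: this step lies inside that span. For a next step of this class computed alike: add the class's median to the barrier at M06-2X/def2-TZVP and allow for 0.9 kcal/mol: in eight of ten or more of these steps the sum lay that near the barrier at ωB97M-V/def2-TZVP. Taken as it is, this step's barrier at M06-2X/def2-TZVP misses the one at ωB97M-V/def2-TZVP by 2.1 kcal/mol; adding the median gives 38.5 kcal/mol and leaves 0.0 kcal/mol: within the allowance. The 137 steps counted include this step.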